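The forecaster looked at `CC(=O)C[S:4]C.C[S+:3](C)[CH3:2]>>CC(=O)C[S@@+:4](C)[CH3:2].C[S:3]C` and thought of a methyl group passing from one sulfur atom to another. As drawn, from left to right, this step is a bimolecular transfer of an alkyl group from an onium salt to a sulfide. Partner A is `C[S:4]CC(C)=O`, which bears S4, and partner B is `C[S+:3](C)[CH3:2]`, which bears C2 and S3. As drawn, S3 carries three methyl groups, and C2 is the one that moves. S4 carries one methyl group and a methylene next to the ketone. In the drawn products S4-C2 forms and C2-S3 breaks, S4 now bears the positive charge, and the sulfur S3 leaves as a neutral sulfide with two methyl groups.

The forecaster reasoned that the arriving sulfur and the departing sulfur were sulfides of the same kind. It reasoned that the ketone near S4 was the only real difference between them. The forecaster expected that ketone to make S4 a slightly poorer donor than S3. The transition state should then stand in the centre, with S4-C2 a touch longer than C2-S3. The forecaster argued that charge would only move from one sulfur to the other, and it judged that the ketone would slow the step slightly. The forecaster guessed a figure for the barrier and one for each partial bond.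

What does the calculation make of the step? The path runs in one stage, through a saddle point with a single imaginary frequency of 478i cm-1 and an angle S4-C2-S3 of 178° at the transition state. On the side of the incoming sulfur, the path ends with an S4-C2 distance of 1.81 Å at the product end of the path, and the saddle point has an S4-C2 distance of 2.35 Å at the transition state. The forecast of 2.36 Å for S4-C2 came out 0.01 Å too long, which counts as a hit. On the other side, the path opens with a C2-S3 distance of 1.81 Å at the reactant end of the path, and the saddle point has a C2-S3 distance of 2.40 Å at the transition state. The forecast of 2.32 Å for C2-S3 came out 0.08 Å too short, which counts as a hit.

Lengths are one measure of how far the bonds have come, and bond orders are another. Here the charges are IAO charges and the bond orders are of Wiberg's kind, in the IAO basis, at B3LYP-D3(BJ)/ma-def2-SVP (with p functions on hydrogen). The optimised structure has an S4-C2 bond order of 0.47 at the transition state and a C2-S3 bond order of 0.43. S4-C2 stands at 47% of its change in bond order, and C2-S3 stands at 57% of its change in bond order. On average the two forming and breaking bonds stand at 52% of their change in bond order, and the structure has a synchronicity of 0.91 at the transition state. On where the saddle point stands between the two ends, the blind forecast that the transition state would be central holds: the transition state is central.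

Now the three reacting atoms, one at a time. S3 starts with 0.75 e on S3 at the reactant end of the path and comes to 0.31 e on S3 at the transition state. S4 starts with 0.07 e on S4 at the reactant end of the path and comes to 0.35 e on S4 at the transition state. C2 starts with -0.49 e on C2 at the reactant end of the path and comes to -0.34 e on C2 at the transition state. Counted by whole molecules, partner A has given up 0.41 e of charge at the transition state, and partner B has taken up 0.41 e of charge at the transition state. Turning to the frontier orbitals of the separate partners, the gap from the HOMO of partner B to the LUMO of partner A at B3LYP-D3(BJ)/ma-def2-SVP (with p functions on hydrogen), 8.4 eV, is larger than the gap from the HOMO of partner A to the LUMO of partner B at B3LYP-D3(BJ)/ma-def2-SVP (with p functions on hydrogen), 6.1 eV.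

That leaves the energy. Unless something else is named, an energy here is an electronic energy at ωB97M-V/def2-TZVP on geometries from B3LYP-D3(BJ)/ma-def2-SVP (with p functions on hydrogen) in a conductor-like polarizable continuum model of acetonitrile, and a barrier is counted from the complex of the two partners; the geometries were optimised in that medium too. For the overall change the calculation has a reaction energy in electronic energy between the minima at the two ends of the path at ωB97M-V/def2-TZVP//B3LYP-D3(BJ)/ma-def2-SVP (with p functions on hydrogen) in a conductor-like polarizable continuum model of acetonitrile that comes to 5.5 kcal/mol. Bending the two partners into shape has its price, and the electronic distortion energy of partner B at B3LYP-D3(BJ)/ma-def2-SVP (with p functions on hydrogen) in a conductor-like polarizable continuum model of acetonitrile, 32.7 kcal/mol, is larger than that of partner A, 1.4 kcal/mol. The pair then shows an electronic interaction energy of -14.0 kcal/mol between the two distorted partners at the transition state at B3LYP-D3(BJ)/ma-def2-SVP (with p functions on hydrogen) in a conductor-like polarizable continuum model of acetonitrile. Next comes the surrounding medium: going from the gas phase to a conductor-like polarizable continuum model of acetonitrile at B3LYP-D3(BJ)/ma-def2-SVP (with p functions on hydrogen), both on the geometries optimised in a conductor-like polarizable continuum model of acetonitrile, in electronic energy, raises the barrier, counted from the separated molecules, by 14.9 kcal/mol. Finally, across five levels of theory, the barrier in electronic energy above the complex of the two partners in a conductor-like polarizable continuum model of acetonitrile, always with the saddle point and the minima on both sides as optimised at B3LYP-D3(BJ)/ma-def2-SVP (with p functions on hydrogen), comes to 24.7 kcal/mol at B3LYP-D3(BJ)/ma-def2-SVP (with p functions on hydrogen), 25.1 kcal/mol at B3LYP-D3(BJ)/def2-TZVP, 29.9 kcal/mol at M06-2X/def2-TZVP, 27.7 kcal/mol at PBE0-D3(BJ)/def2-TZVP and 31.1 kcal/mol at ωB97M-V/def2-TZVP. The blind forecast of 22.0 kcal/mol for the barrier in electronic energy above the complex of the two partners at ωB97M-V/def2-TZVP//B3LYP-D3(BJ)/ma-def2-SVP (with p functions on hydrogen) in a conductor-like polarizable continuum model of acetonitrile came out 9.1 kcal/mol too low.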